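A: Start with the drawn reactant, `[H]/N=[CH:6]/[NH:9][C:2](N)=[O:4]`. N9 carries one hydrogen and stands between two carbons: C6, the carbon of the imine end, which also bears a hydrogen, and C2, the carbonyl carbon. C2 holds an amino group and the double bond to O4.

B: And the product?

A: `[H]/N=[CH:6]/[O:4][C+:2](N)[NH-:9]`. C6 has changed its partner. It is now joined to O4, and N9 stays on C2 alone, drawn with a negative charge beside a positive C2. The whole change is `[H]/N=[CH:6]/[NH:9][C:2](N)=[O:4]>>[H]/N=[CH:6]/[O:4][C+:2](N)[NH-:9]`.

B: So O4-C6 forms and N9-C6 breaks. The imine end moves from nitrogen to oxygen across C2. Which atoms take part at the saddle point?

A: C2, O4, C6 and N9, and they form a ring of four atoms at the transition state.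

B: Then the open questions. Where on the path does the transition state lie? How far has each of the two bonds at C6 come there? How high is the barrier? Does the path pass through anything on the way?

A: To the final one, the path has a single stage. For the others we walk along the path, and two conventions come in here. On the bonding side, the bond orders are of Wiberg's kind, in the IAO basis and the charges are IAO charges. On the energy side, what follows is electronic energy at B3LYP-D3(BJ)/def2-SVP in the gas phase wherever nothing else is named, with each barrier counted from the minimum at the reactant end of the path.

B: Begin at the reactant end of the stretch. What I want to see there is the distance from O4 to C6 and the state of the old bond at C6.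

A: In the calculation, at 2% of the stretch of the path in which the bonds change the electronic energy at B3LYP-D3(BJ)/def2-SVP in the gas phase is 14.0 kcal/mol above the minimum at the reactant end of the path, with O4-C6 at 2.47 Å (bond order 0.02), N9-C6 at 1.43 Å (1.00).

B: Next, look at the top of the profile, again at the same two contacts of C6.

A: As for its place, the transition state lies at 62% of the stretch of the path in which the bonds change. There, at 62% of the stretch of the path in which the bonds change the electronic energy at B3LYP-D3(BJ)/def2-SVP in the gas phase is 63.2 kcal/mol above the minimum at the reactant end of the path, with O4-C6 at 1.72 Å (bond order 0.52), N9-C6 at 1.83 Å (0.50).

B: How do the two bonds compare at that point?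

A: Computed bond orders say that N9-C6 and O4-C6 are about equally far along at the transition state. Each bond also has its own midpoint on the path: N9-C6 is half changed at 59% of the stretch of the path in which the bonds change, and O4-C6 is half changed at 61% of that stretch.

B: And the character of the saddle point as a whole?

A: Judged by how far the bond changes have come, the transition state is central.

B: That leaves the height, and whether a second treatment of the energy on the same geometries gives another figure.

A: The path itself shows a 63.2 kcal/mol barrier in electronic energy above the minimum at the reactant end of the path at B3LYP-D3(BJ)/def2-SVP in the gas phase. The second treatment yields a 60.6 kcal/mol barrier in electronic energy above the minimum at the reactant end of the path at ωB97M-V/def2-TZVP//B3LYP-D3(BJ)/def2-SVP in the gas phase.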